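What could the forecaster see? Two drawn molecules, the bonds that change, and what was asked. What could it not see? Any number from the calculation. I start where it started.

First the names. Partner A is `C[N-:3][N+:6]#[C:1]C(F)(F)F`, which bears C1, N3 and N6, and partner B is `C=CC[CH:5]=[CH2:9]`, which bears C5 and C9. The whole step is `C[N-:3][N+:6]#[C:1]C(F)(F)F.C=CC[CH:5]=[CH2:9]>>C=CC[C@@H:5]1[C:1](C(F)(F)F)=[N:6][N:3](C)[CH2:9]1`.

I read the drawing. In partner A the trifluoromethyl group sits on C1 and a methyl group sits on N3. N6 lies between C1 and N3. In partner B there are two terminal alkene units, and only the one made of C5 and C9 reacts. C5 bears the allyl chain. C9 is the methylene end. C1-C5 forms. N3-C9 forms. The product then holds a ring of five atoms, made of C1, N6, N3, C9 and C5. That much is plain.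

Now the forecast. The forecaster reasoned that the trifluoromethyl group would make partner A the electrophilic partner, with the pull centred on C1. It thought the unsubstituted end of the alkene should be the nucleophilic end, so joining C1 to the substituted carbon should cost extra activation. The forecaster judged this kind of dipole reactive and the alkene unencumbered, so it expected the barrier to stay well short of a prohibitive one. The forecaster argued that charge would flow from the alkene toward C1, so it expected the carbon-carbon contact to be the tighter of the two at the saddle point. It expected the nitrogen-carbon contact to be the longer one. The forecaster assumed a strong release of energy, and it reasoned that both new bonds would therefore still be long at the top. An early transition state was what it expected.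

Now I go through the calculation, item by item. I begin with geometry. The reacting atoms form a ring of five atoms at the saddle point, and the path runs in one stage. For the carbon-carbon contact the optimised structure has a C1-C5 distance of 2.35 Å at the transition state. The forecast of 2.20 Å for C1-C5 came out 0.15 Å too short, which counts as a hit. The same bond ends as a C1-C5 distance of 1.52 Å at the product end of the path.

Next the nitrogen end. There I find an N3-C9 distance of 2.43 Å at the transition state. On this second contact: the forecast of 2.45 Å for N3-C9 came out 0.02 Å too long, which counts as a hit. In the finished ring the calculation leaves an N3-C9 distance of 1.47 Å at the product end of the path.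

How far have the bonds come? I need a convention here: by bond order is meant the Wiberg bond order in the IAO basis, by charge the IAO charge, at B3LYP-D3(BJ)/def2-SVP. With it, C1-C5 has covered 24% of the way to its product bond order at the transition state, and N3-C9 has covered 21% of the way to its product bond order. Side by side, the bond order of C1-C5 at the transition state, 0.24, and that of N3-C9, 0.21, are about the same. The alkene bond itself shows a C5-C9 bond order of 1.70 at the transition state. Then the mean: on average the two forming bonds stand at 23% of their change in bond order. As for where the saddle point lies along the way, the blind forecast that the transition state would be early holds: the transition state is early.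

Now energies. The convention comes before any of them: barriers are counted from the separated molecules; unless something else is named they are given in electronic energy, in the gas phase, at ωB97M-V/def2-TZVP//B3LYP-D3(BJ)/def2-SVP. What does the step release? The computed answer is a reaction energy of -75.0 kcal/mol in electronic energy between the separate, relaxed molecules of the two sides at ωB97M-V/def2-TZVP//B3LYP-D3(BJ)/def2-SVP in the gas phase.

What does each partner pay to reach the top? I note that the electronic distortion energy of partner B at B3LYP-D3(BJ)/def2-SVP in the gas phase, 4.4 kcal/mol, is smaller than that of partner A, 10.7 kcal/mol. The bookkeeping closes: the 10.7 kcal/mol of electronic energy to distort partner A, the 4.4 kcal/mol of electronic energy to distort partner B and the electronic interaction energy of -13.3 kcal/mol between them add up to the barrier of 1.8 kcal/mol in electronic energy above the separated molecules at B3LYP-D3(BJ)/def2-SVP in the gas phase.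

I look at one further value on the way. It is a 5.9 kcal/mol barrier in electronic energy above the separated molecules at M06-2X/6-311+G(d,p)//B3LYP-D3(BJ)/def2-SVP in the gas phase. The number I am after comes last. It is a 7.0 kcal/mol barrier in electronic energy above the separated molecules at ωB97M-V/def2-TZVP//B3LYP-D3(BJ)/def2-SVP in the gas phase. The blind forecast of 12.0 kcal/mol for the barrier in electronic energy above the separated molecules at ωB97M-V/def2-TZVP//B3LYP-D3(BJ)/def2-SVP in the gas phase came out 5.0 kcal/mol too high.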